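Start with the drawing, and ask what it settles: `C[C:5]#[N+:9][CH2-:8].C/[CH:7]=[CH:1]\C1CCC1>>C[C:5]1=[N:9][CH2:8][C@H:7](C)[C@@H:1]1C1CCC1`. C5 carries a methyl group and is bonded to N9, which bears the formal positive charge. C8 is a methylene end with the formal negative charge. On the alkene, C7 carries a methyl group and C1 a cyclobutyl group. Two bonds must form, C5-C1 and C8-C7, and C1-C7 drops to a single bond while C5-N9 drops to a double bond. The product carries a five-membered ring.

As drawn, from left to right, this step is a 1,3-dipolar cycloaddition of a nitrile ylide to an alkene.

The drawing gives no energy, and one saddle point can carry several figures called the barrier. What has to be known before any of them is quoted? Which kind of energy is meant? From which zero is it counted?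

A convention comes first: the level is ωB97M-V/def2-TZVP//B3LYP-D3(BJ)/def2-SVP in the gas phase, the energies are given in electronic energy and a barrier is counted from the separated molecules, unless something else is named. On that convention the calculation finds a 7.6 kcal/mol barrier at ωB97M-V/def2-TZVP//B3LYP-D3(BJ)/def2-SVP in the gas phase, in electronic energy, above the separated molecules.

Is that bare figure enough, or do the vibrations need counting? With the zero-point term in, the saddle point carries an 8.7 kcal/mol barrier at ωB97M-V/def2-TZVP//B3LYP-D3(BJ)/def2-SVP in the gas phase, in electronic energy with zero-point energy, above the separated molecules.

The enthalpy of activation is the difference in enthalpy between the transition state and the starting point of the count. For this step it comes out as an 8.2 kcal/mol barrier at ωB97M-V/def2-TZVP//B3LYP-D3(BJ)/def2-SVP in the gas phase, in enthalpy, above the separated molecules.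

And free energy, the next kind to check? The same saddle point then has a 21.2 kcal/mol barrier at ωB97M-V/def2-TZVP//B3LYP-D3(BJ)/def2-SVP in the gas phase, in free energy (harmonic, 1 atm), above the separated molecules.

Does the treatment of the low modes matter? With that treatment changed, the figure is a 21.6 kcal/mol barrier at ωB97M-V/def2-TZVP//B3LYP-D3(BJ)/def2-SVP in the gas phase, in free energy (low modes after Grimme, 1 atm), above the separated molecules.

The standard state is still open. On the other standard state, the two free energies read as a 19.3 kcal/mol barrier at ωB97M-V/def2-TZVP//B3LYP-D3(BJ)/def2-SVP in the gas phase, in free energy (harmonic, 1 M), above the separated molecules and a 19.7 kcal/mol barrier at ωB97M-V/def2-TZVP//B3LYP-D3(BJ)/def2-SVP in the gas phase, in free energy (low modes after Grimme, 1 M), above the separated molecules.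

All of these start from the separated molecules. Where else can the count begin? The two partners also form a complex, and that minimum is a zero of its own. Counted from it, the saddle point has a 10.8 kcal/mol barrier at ωB97M-V/def2-TZVP//B3LYP-D3(BJ)/def2-SVP in the gas phase, in electronic energy, above the complex of the two partners.

From the same complex, the enthalpy figure is a 9.9 kcal/mol barrier at ωB97M-V/def2-TZVP//B3LYP-D3(BJ)/def2-SVP in the gas phase, in enthalpy, above the complex of the two partners.

The free-energy figure from there is a 14.7 kcal/mol barrier at ωB97M-V/def2-TZVP//B3LYP-D3(BJ)/def2-SVP in the gas phase, in free energy (harmonic, 1 atm), above the complex of the two partners.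

How far apart do the two zeros lie? Counted from the complex of the two partners the barrier in electronic energy at B3LYP-D3(BJ)/def2-SVP in the gas phase is 4.3 kcal/mol higher than counted from the separated molecules. Keep basis-set superposition in mind: with a double-zeta basis, partners that sit close use each other's basis functions, so the complex and the saddle point both come out a few kcal/mol too low relative to the separated molecules.

Where does the step lead? The step has a reaction energy of -66.2 kcal/mol at B3LYP-D3(BJ)/def2-SVP in the gas phase, in electronic energy, between the minima at the two ends of the path. The step also has a reaction energy of -74.6 kcal/mol at ωB97M-V/def2-TZVP//B3LYP-D3(BJ)/def2-SVP in the gas phase, in electronic energy, between the minima at the two ends of the path.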